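Look at the drawing: `O=[N+]([O-])c1ccc(CSC(=S)N2C[CH2:4][N:5]([C:2]([CH:1]3CC3)=[O:3])[CH2:6]C2)cc1`. Start at the nitro group on the benzene ring. Opposite it the ring carries a methylene, the methylene holds a sulfur, and the sulfur leads to a thiocarbonyl carbon that sits on a nitrogen of a piperazine ring. Cross that ring and you reach N5, flanked by the ring carbons C4 and C6. N5 is bonded to the carbonyl carbon C2, which bears O3 and the cyclopropyl carbon C1. What moves here? The motion is a rotation about the carbon-nitrogen bond of a tertiary amide. Your axis is C2-N5, the bond joining the ring to the carbonyl. OrbMol v2, a neural network potential, gave the structures and energies. C4 and C6 are alike in the drawing, so any gap between the ends comes from the shape of the rest.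

Before any calculation, a forecaster saw only the drawing and the motion. The forecaster took C2-N5 for a true amide bond and judged the cost of turning it to be mainly the lost overlap between the lone pair on N5 and the carbonyl. At the saddle the forecaster pictured the ring plane standing roughly perpendicular to the carbonyl plane, with N5 pyramidalized and its lone pair pointing away from O3, the usual cheaper route in the gas phase. The cyclopropyl group, the thinking went, donates electron density into the carbonyl through its bent bonds and presses on the neighbouring ring methylene, and each of these helps the twisted form, putting the barrier a little below that of a plain dialkyl acetamide. The distant dithiocarbamate nitrogen withdraws mildly through the ring, which the forecaster mistakenly took to offset this in part; withdrawal from N5 weakens its donation into the carbonyl and so tends to lower the barrier too. The turn merely swaps C4 and C6, and the asymmetry across the ring lies far from the amide, so the forecaster judged the ends almost equal in energy. Last, C2-N5 was to lose its double-bond character at the saddle and stretch.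

Now, what does the calculation give? The scale is gas-phase electronic energy, and a barrier counts from the first minimum. The path begins with a climb of 14.5 kcal/mol to the saddle point. Only one starting conformer was followed. The same path gives 15.5 kcal/mol for the reverse step. Counted from the start, the final form is 1.0 kcal/mol lower. The guess for the barrier, 15.2 kcal/mol, lay 0.7 kcal/mol too high. For end minus start the guess was 0.1 kcal/mol, 1.1 kcal/mol too high.

And what do the atoms do along the way? C4 and C6 trade places: C4 is on the side of O3 before the turn, C6 after the turn. Before the turn the torsion O3-C2-N5-C6 is about -160°, at the saddle point 62°, after the turn about 0°. Before the turn the torsion O3-C2-N5-C4 is about 0°, at the saddle point -61°, after the turn about 175°. At the saddle point C4 and C6 straddle the carbonyl plane and lean toward O3. Before the turn C2-N5 is 1.37 Å, at the saddle point 1.45 Å, after the turn 1.37 Å. The forecast of 1.45 Å for the axis at the saddle point met the computed value. The angle sum at N5 moves from 358° through about 335° at the saddle point to 360°. The bond can also turn with the nitrogen pyramid inverted; that saddle point was not computed. C2-C1 turns as well on the way. C2-C1 goes from 1.50 Å before the turn to 1.47 Å at the saddle point and to 1.49 Å after the turn. C2-O3 reads 1.21 Å at the saddle point, against 1.22 Å before the turn and 1.22 Å after the turn. The potential was trained on ωB97M-V/def2-TZVPD.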